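I start with what is drawn. `[CH:3]#[N+:4][S-:9]` is a chain of three heavy atoms: C3 with its one hydrogen, then N4, then S9 at the other end. `C[C:8]1=[CH:1]CCCC1=O` is a ring with one carbon-carbon double bond, from C8 to C1. C8 carries the methyl group and stands next to the ring carbonyl. C1 carries one hydrogen and stands next to a ring methylene. The two ends of the chain can meet the two alkene carbons in two ways, and that is my fork.

I begin with path 2. It puts C3 on C1 and S9 on C8: `[CH:3]#[N+:4][S-:9].C[C:8]1=[CH:1]CCCC1=O>>C[C@@:8]12C(=O)CCC[C@@H:1]1[CH:3]=[N:4][S:9]2`. Path 1 puts C3 on C8 and S9 on C1: `[CH:3]#[N+:4][S-:9].C[C:8]1=[CH:1]CCCC1=O>>C[C@@:8]12C(=O)CCC[C@@H:1]1[S:9][N:4]=[CH:3]2`. Each path forms two new bonds, and on each C1-C8 drops to a single bond and C3-N4 drops from a triple to a double bond. Either way C8 ends up bonded to four heavy atoms, and C1 keeps its hydrogen. The two products differ in which way round the chain sits.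

What could one say before any number? The forecaster pictured S9 as the negative end of the dipole and as the main seat of the high-lying filled orbital. It reasoned that the conjugated carbonyl would polarise the alkene and make C1 the electrophilic end. The forecaster argued that the filled orbital of the dipole would feed the empty orbital of the alkene, and that S9 would therefore seek C1. It also reasoned that S9 would have to approach over the methyl group and beside the carbonyl on path 2, while the slim C3 would take C8 on path 1. The forecaster expected that path 1 would have the lower barrier, and it guessed a value for the gap.

Unless something else is named, an energy here is an electronic energy at ωB97M-V/def2-TZVP on geometries from B3LYP-D3(BJ)/def2-SVP in the gas phase, and a barrier is counted from the separated molecules. On the two barriers, the blind forecast that path 1 would have the lower barrier holds: the barrier in electronic energy above the separated molecules at ωB97M-V/def2-TZVP//B3LYP-D3(BJ)/def2-SVP in the gas phase on path 1, 6.2 kcal/mol, is lower than that on path 2, 8.4 kcal/mol. The blind forecast of 3.0 kcal/mol for the gap by which path 1 would lie below the other, both barriers taken in electronic energy above the separated molecules at ωB97M-V/def2-TZVP//B3LYP-D3(BJ)/def2-SVP in the gas phase, came out 0.8 kcal/mol too large, which counts as a hit.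

Now I look inside the saddle points. By bond order is meant the Wiberg bond order in the IAO basis, by charge the IAO charge, at B3LYP-D3(BJ)/def2-SVP. I take path 2 and check its two new contacts. They come to 2.20 Å for C3-C1 and 2.95 Å for S9-C8 at the transition state of path 2. Turning to path 1, I find 2.23 Å for C3-C8 and 2.70 Å for S9-C1 at the transition state of path 1.

Time to commit. Path 1 is favoured over path 2, of the paths computed. Side by side, the barrier in electronic energy above the separated molecules at ωB97M-V/def2-TZVP//B3LYP-D3(BJ)/def2-SVP in the gas phase of path 1 lies 2.2 kcal/mol below that of path 2.

I go on one question at a time. Where on the way from the separated molecules to the product do these two points stand? The transition state is early in both paths. Do the two new bonds of path 1 keep pace? At the transition state of path 1, S9-C1 and C3-C8 are about equally far along. What does the sulfur atom carry at each saddle point? The charge on S9 at the transition state of path 2, 0.04 e, and that at the transition state of path 1, 0.02 e, are about the same. I move on to the two products. The reaction energy in electronic energy between the separate, relaxed molecules of the two sides at ωB97M-V/def2-TZVP//B3LYP-D3(BJ)/def2-SVP in the gas phase on path 2, -48.0 kcal/mol, and that on path 1, -47.4 kcal/mol, are about the same. And at the level of the geometries? The barrier in electronic energy above the separated molecules at B3LYP-D3(BJ)/def2-SVP in the gas phase on path 2, 2.6 kcal/mol, and that on path 1, 2.1 kcal/mol, are about the same.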